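The 4-cyanophenyl member, as drawn: `N#Cc1ccc(/[CH:7]=[CH:5]/[CH2:9][B:6](Cl)Cl)cc1>>N#Cc1ccc([C@H:7]([CH:5]=[CH2:9])[B:6](Cl)Cl)cc1`. The trimethylsilyl member, as drawn: `C[Si](C)(C)/[CH:7]=[CH:5]/[CH2:9][B:6](Cl)Cl>>C[Si](C)(C)[C@H:7]([CH:5]=[CH2:9])[B:6](Cl)Cl`. Read from left to right, both reactions drawn here are of one class: each is a 1,3-borotropic shift of an allylboron compound.

One thing differs between the two drawings: the group on C7. In the 4-cyanophenyl member, C7 carries a benzene ring with a cyano group on the ring carbon para to C7. In the trimethylsilyl member, C7 carries a silicon atom with three methyl groups on it. Everything else is the same, so the rest of these notes covers both.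

Each reactant is a three-carbon chain, C7, C5, C9, with a double bond between C7 and C5. C7 and C5 have one hydrogen each. The methylene end, C9, holds boron B6, and B6 has two chlorines.

Bond changes: B6-C7 forms and B6-C9 breaks. C5-C7 drops to a single bond, and C9-C5 rises to a double bond.

Location of the changed group: directly on C7, an atom that gains a bond, and two bonds from C9.

Each product is again an allylboron compound, with B6 and its two chlorines now on C7. C5 and C9 make up a terminal vinyl group on C7. C7 is a stereocentre in both products, bearing boron, vinyl, hydrogen and the changed group.

The two barriers have the same kind of zero: the reactant at its lowest located minimum; all barriers here are electronic energies from one level, B3LYP-D3(BJ)/def2-SVP; the energies in both media rest on the geometries optimised in the gas phase; no lower barrier is named where the two lie within 1.0 kcal/mol.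

In the gas phase the barrier is 26.3 kcal/mol for the 4-cyanophenyl member and 21.2 kcal/mol for the trimethylsilyl member; between the two lies a gap of 5.1 kcal/mol, the trimethylsilyl member being the lower.

The 4-cyanophenyl member's barrier stands at 23.4 kcal/mol and the trimethylsilyl member's at 18.4 kcal/mol in a conductor-like polarizable continuum model of acetonitrile, a gap of 5.0 kcal/mol with the trimethylsilyl member as the lower.

From the gas phase to the conductor-like model of acetonitrile the 4-cyanophenyl member's barrier moves by -2.9 kcal/mol and the trimethylsilyl member's by -2.8 kcal/mol: the gap (the trimethylsilyl member's barrier less the 4-cyanophenyl member's) goes from -5.1 kcal/mol to -5.0 kcal/mol and so moves by 0.1 kcal/mol.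

Over 130 counted pairs, made of 95 reactions of this class, by size, the median move is 2.6 kcal/mol for a barrier and 0.3 kcal/mol for a gap, and eight gaps of ten move by 0.5 kcal/mol or less; among the 88 pairs with a called gap in the gas phase the order is the same in the conductor-like model of acetonitrile for 82, the other way round for none and too close to call for 6; this pair is among those counted.

As for a further pair of this class, what the gap is in the gas phase serves as the estimate in the conductor-like model of acetonitrile, and eight of ten stay within 0.5 kcal/mol of that; a single barrier is another matter: its median move, 2.6 kcal/mol, is at least twice the gap's, 0.3 kcal/mol; the 0.5 kcal/mol comes from the spread of the gaps' moves and says nothing of the error of the continuum model.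

This pair's gap moves by 0.1 kcal/mol, within the allowance of 0.5 kcal/mol; the pair's order holds: the trimethylsilyl member has the lower barrier in the gas phase and in the conductor-like model of acetonitrile.

How often such an estimate holds was counted on some computed cases of the class; for further cases it may hold less often.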